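Take the drawing first: `O=[C:8]1[CH:9]=[C:3](Cl)[C@@H:7]1F>>O=[C:8]=[CH:9]/[C:3](Cl)=[CH:7]/F`. On the left stands a four-membered ring of carbon atoms with a ketone in it. C8 carries the ketone oxygen. C7, next to it in the ring, carries one fluorine and one hydrogen and is a stereocentre. C3 carries the chlorine, and C9 carries a single hydrogen. The ring double bond runs between C9 and C3, so the fluorine stands on the one saturated carbon of the ring, and the chlorine stands on the alkene carbon bonded to it.

On the right the ring is gone. The same atoms now make an open chain in the order C8, C9, C3, C7, with the oxygen at one end and the fluorine on the carbon at the other. C8 has two double bonds, one to oxygen and one to C9, so the product is a ketene. Neither halogen changes its carbon: chlorine stays on C3 and fluorine stays on C7. Nothing joins the molecule and nothing leaves it, so this is one molecule rearranging in one step.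

Only one bond breaks outright, C8-C7, the ring bond between the ketone carbon and the carbon with the fluorine, and no new bond forms between separate atoms. The stereocentre at C7 is gone on the right, and the C3-C7 double bond is drawn with the fluorine trans to C9. What a chemist wants to know from this drawing is how high the barrier to opening the ring stands.

No structure was relaxed in a solvent: each number there rests on single points at the gas-phase geometries and is set against the gas phase; energies are electronic, at B3LYP-D3(BJ)/def2-SVP, the barrier counted from the minimum at the reactant end of the path; 0.5 kcal/mol or less counts as about the same. For this ring opening the calculation gives a barrier of 21.0 kcal/mol in the gas phase. In acetonitrile the conductor-like model raises the barrier by 1.6 kcal/mol and SMD raises it by 2.3 kcal/mol. In toluene the conductor-like model raises the barrier by 0.9 kcal/mol and SMD raises it by 1.7 kcal/mol. Of the two solvents in the conductor-like model, acetonitrile gives the higher barrier, by 0.7 kcal/mol. By charge is meant the IAO charge. The labelled atoms are the ring carbons as drawn, C8 with the ketone oxygen, C9 with its hydrogen, C3 with the chlorine and C7 with the fluorine: at them C8-C7 breaks, C8-C9 and C3-C7 each rise to a double bond, and C9-C3 drops to a single bond. At the transition state the labelled atoms bear about as much charge, signs aside, as at the reactant end of the path. Take 100 steps computed alike whose labelled atoms bear about as much charge, signs aside, at the transition state: acetonitrile in the conductor-like model lowers the barrier in 51 of them, leaves it about the same in 33 and raises it in 16; this step is among the 16 with the higher barrier; in SMD acetonitrile raises this step's barrier.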